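`COCC[S:6]C.C[CH2:4][Br:9]`

Let us begin with what is on the board. S6 carries a methyl group and a two-carbon chain capped by a methoxy group, and C4 is a methylene carbon with a methyl group on one side and Br9 on the other. We write the step as `COCC[S:6]C.C[CH2:4][Br:9]>>COCC[S@+:6](C)[CH2:4]C.[Br-:9]`. Two bonds change: S6-C4 forms and C4-Br9 breaks. On the right-hand side S6 holds three carbons and a positive charge, and Br9 stands alone as bromide.

The step drawn here, read from left to right, is a bimolecular alkylation of a sulfide by an alkyl halide to a sulfonium salt.

What would we say from the structures alone? The forecaster reasoned that neutral partners would become ions here, and that the polar medium should stabilize the developing charge separation. It judged bromide a good leaving group and thought C4 open to attack from the side opposite Br9. The forecaster concluded that these features should keep the barrier down. The forecaster reasoned that a good leaving group and a charge-separated product should let C4-Br9 change earlier along the path than S6-C4. It argued that an exothermic step should put the transition state early, closer to the reactant complex. The forecaster pictured a single transition state and no intermediate, a path in one stage.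

Now for the calculation. Unless something else is named, an energy here is an electronic energy at B3LYP-D3(BJ)/ma-def2-SVP (with p functions on hydrogen) in a conductor-like polarizable continuum model of acetonitrile, and a barrier is counted from the complex of the two partners; the geometries were optimised in that medium too. Bond orders are Wiberg bond orders in the IAO basis.

We take S6-C4 and C4-Br9 as our two threads and begin at the reactant end of the stretch. At 4% of the stretch of the path in which the bonds change the electronic energy at B3LYP-D3(BJ)/ma-def2-SVP (with p functions on hydrogen) in a conductor-like polarizable continuum model of acetonitrile is 6.3 kcal/mol above the complex of the two partners, with S6-C4 at 2.99 Å (bond order 0.04), C4-Br9 at 2.14 Å (0.86).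

Where does the transition state lie? The transition state lies at 49% of the stretch of the path in which the bonds change. On its character, the blind forecast that the transition state would be early does not hold: the two forming and breaking bonds have made 48% of their change in bond order at the transition state, on average: by that measure (under 40% early, over 60% late) it is central; where it lies on the way, in per cent of the stretch, is another measure.

How high is that saddle point? The calculation gives a barrier in electronic energy above the complex of the two partners at ωB97M-V/def2-TZVP//B3LYP-D3(BJ)/ma-def2-SVP (with p functions on hydrogen) in a conductor-like polarizable continuum model of acetonitrile that comes to 21.6 kcal/mol. Beside it we set a barrier in electronic energy above the complex of the two partners at B3LYP-D3(BJ)/ma-def2-SVP (with p functions on hydrogen) in a conductor-like polarizable continuum model of acetonitrile that comes to 16.0 kcal/mol. The blind forecast of 20.0 kcal/mol for the barrier in electronic energy above the complex of the two partners at B3LYP-D3(BJ)/ma-def2-SVP (with p functions on hydrogen) in a conductor-like polarizable continuum model of acetonitrile lies 4.0 kcal/mol over the calculated value.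

Where along the stretch does each bond reach half of its change? S6-C4 reaches half of its change at 57% of the stretch of the path in which the bonds change, and C4-Br9 reaches half of its change at 44% of that stretch. The blind forecast that C4-Br9 would change before S6-C4 along the path has the numbers leaning in its favour: they put C4-Br9 ahead, though not by enough on every measure for a firm call.

Now we move to the other side of the saddle point and read S6-C4 and C4-Br9 once more. At 77% of the stretch of the path in which the bonds change the electronic energy at B3LYP-D3(BJ)/ma-def2-SVP (with p functions on hydrogen) in a conductor-like polarizable continuum model of acetonitrile is 10.1 kcal/mol above the complex of the two partners, with S6-C4 at 2.21 Å (bond order 0.71), C4-Br9 at 2.85 Å (0.13). At 77% of that stretch the path is not yet at its end: the energy there lies 18.4 kcal/mol above the minimum at the product end of the path. The step comes with a reaction energy in electronic energy between the minima at the two ends of the path at B3LYP-D3(BJ)/ma-def2-SVP (with p functions on hydrogen) in a conductor-like polarizable continuum model of acetonitrile that comes to -8.3 kcal/mol. The blind forecast that the path would run in one stage holds: the path has a single stage.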